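`C[C@H:7]1[O:5][CH:2]=[C:1]1c1ccncc1`

A methyl group sits on C7 and a pyridine ring sits on C1 in the reaction as drawn: `C[C@H:7]1[O:5][CH:2]=[C:1]1c1ccncc1>>C/[CH:7]=[C:1](/c1ccncc1)[CH:2]=[O:5]`. As drawn, from left to right, this step is a four-electron ring opening of a 2H-oxete.

What is the reactant? The molecule `C[C@H:7]1[O:5][CH:2]=[C:1]1c1ccncc1` is a four-membered ring of three carbons and one oxygen, with C1, C2, O5 and C7 in that sequence around it. Its one double bond joins C1 and C2.

What does each ring atom carry? C7 is the saturated ring carbon: it bears the methyl group and a hydrogen, and it is a stereocentre as drawn. O5 is bonded to C7 and C2 and bears nothing else. C2 bears a single hydrogen. C1 bears the pyridine ring, attached through the ring carbon opposite the pyridine nitrogen. No bond of the pyridine ring appears among the changes.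

Which bonds change? The ring opens at O5-C7, which breaks. O5-C2 rises to a double bond. C1-C7 rises to a double bond. C2-C1 drops to a single bond. The atoms O5, C2, C1 and C7 stay linked as a chain of three bonds, and no pair of atoms that was apart becomes bonded.

What is new in the product? The molecule `C/[CH:7]=[C:1](\[CH:2]=[O:5])c1ccncc1` is open-chain, with an aldehyde group at C2 and a carbon-carbon double bond at C7. The drawn geometry places the methyl group on the same side of that double bond as C2, across from the pyridine ring, and the stereocentre at C7 is gone.

Both barriers are electronic energies in the gas phase, counted from the reactant at its lowest located minimum, on geometries from B3LYP-D3(BJ)/def2-SVP. The barrier of this step: 28.5 kcal/mol at B3LYP/def2-SVP; 27.8 kcal/mol at B3LYP-D3(BJ)/def2-SVP; the move, -0.7 kcal/mol. The 206 steps of its class computed alike show -0.5 kcal/mol in the median for that change, eight of ten between -0.9 kcal/mol and 0.0 kcal/mol: this step lies inside that span. Between B3LYP/def2-SVP and B3LYP-D3(BJ)/def2-SVP the class's median move is small, -0.5 kcal/mol: on a next step of this class computed alike it is the allowance that counts: 0.5 kcal/mol around the barrier at B3LYP/def2-SVP with the median added, as in eight of ten or more of these steps. On this step itself 28.5 kcal/mol with the median added gives 28.0 kcal/mol, 0.2 kcal/mol from the 27.8 kcal/mol at B3LYP-D3(BJ)/def2-SVP: within that allowance.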